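`FC(F)(F)[C:3](=[CH2:6])[CH2:1][O:7][C:2]#[N:4]>>FC(F)(F)[C:3]([CH2:6][N:4]=[C:2]=[O:7])=[CH2:1]`

`COC(=O)O[C:3](=[CH2:6])[CH2:1][O:7][C:2]#[N:4]>>COC(=O)O[C:3]([CH2:6][N:4]=[C:2]=[O:7])=[CH2:1]`

As drawn, from left to right, either reaction is a [3,3]-sigmatropic rearrangement of an allylic cyanate or thiocyanate to an isocyanate or isothiocyanate.

The trifluoromethyl member and the methoxycarbonyloxy member share one skeleton. C6 is a terminal methylene, double-bonded to the middle carbon C3, and C3 is joined by a single bond to the methylene carbon C1. C1 carries the cyanate group, with O7 on C1, C2 on O7, and N4 triple-bonded to C2. In both reactions the new bond N4-C6 forms and O7-C1 breaks. C2-O7 rises to a double bond and C1-C3 rises to a double bond, while C3-C6 drops to a single bond. N4-C2 starts as a triple bond and ends as a double bond. The six atoms C1, C3, C6, N4, C2 and O7 make up the ring at the transition state. The one group that is changed sits on C3. The trifluoromethyl member has a trifluoromethyl group there, bonded through its carbon, and the methoxycarbonyloxy member has a methoxycarbonyloxy group, bonded through oxygen. No bond to C3 forms or breaks as drawn, and C3 stands right next to both C1 and C6. Each product is an isocyanate carried on C6, and C1 ends as the terminal methylene.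

The level B3LYP-D3(BJ)/def2-SVP and the gas phase apply to every barrier here; for either member a barrier is the height above the reactant at its lowest located minimum; no lower barrier is named where the two lie within 1.0 kcal/mol; both kinds of energy rest on the geometries computed at B3LYP-D3(BJ)/def2-SVP, and the harmonic frequencies are computed there too; a free energy here means 298.15 K and an ideal gas at 1 atm for every molecule.

The barriers in electronic energy are 16.2 kcal/mol for the trifluoromethyl member and 18.9 kcal/mol for the methoxycarbonyloxy member: the two lie 2.7 kcal/mol apart, and the trifluoromethyl member has the lower barrier.

In free energy, the trifluoromethyl member has a barrier of 16.5 kcal/mol and the methoxycarbonyloxy member one of 17.2 kcal/mol: 0.7 kcal/mol apart, and so too close to call.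

With the change of the kind of energy the trifluoromethyl member's barrier moves by +0.3 kcal/mol and the methoxycarbonyloxy member's by -1.7 kcal/mol; the methoxycarbonyloxy member's barrier less the trifluoromethyl member's makes a gap of +2.7 kcal/mol before the change and of +0.7 kcal/mol after, a move of 2.0 kcal/mol.

Among 209 counted pairs that 152 reactions of the class form, the sizes of the moves have these medians: 0.6 kcal/mol for a barrier, 0.4 kcal/mol for a gap; for eight of ten gaps the move is 1.1 kcal/mol or less; of the 143 pairs whose gap is called in electronic energy, the order in free energy is the same in 127, the reverse in none and too close to call in 16; the count takes in this pair too.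

Turning to a further pair of the class, the gap in free energy is usually found within 1.1 kcal/mol of the gap in electronic energy; against a gap's 0.4 kcal/mol, a barrier's own median move is 0.6 kcal/mol: more, but not twice as much; the 1.1 kcal/mol comes from the spread of the gaps' moves and says nothing of the error of the harmonic treatment.

This pair's own move of the gap, 2.0 kcal/mol, lies beyond the 1.1 kcal/mol that covers eight cases of ten; and the order that is called in electronic energy cannot be called in free energy.

How often such an estimate holds was counted on some computed cases of the class; for further cases it may hold less often.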